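I start with the bonds, named by their labels. The two molecules are `[CH2:8]=[N+:5]=[N-:4]` and `C[Si](C)(C)[C:3](C)=[CH2:1]`. In the three-atom chain, C8 is the methylene end, N5 is the middle nitrogen and N4 is the terminal nitrogen. In the alkene, C1 is the methylene end. C3 bears the methyl group and the trimethylsilyl group.

There are two ways to lay the chain across the double bond. In the substituted carbon at nitrogen path, C8-C1 forms and N4-C3 forms. The product is `C[Si](C)(C)[C@:3]1(C)[N:4]=[N:5][CH2:8][CH2:1]1`. In the substituted carbon at carbon path, C8-C3 forms and N4-C1 forms. The product is `C[Si](C)(C)[C@@:3]1(C)[CH2:8][N:5]=[N:4][CH2:1]1`. Both products are five-membered rings with a nitrogen-nitrogen double bond. In both, the alkene bond between C1 and C3 drops to a single bond, and C8-N5 drops to a single bond. At each transition state the reacting atoms form a ring of five atoms.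

I write down my questions. How long are the two new bonds at each transition state? Where on the path does each transition state lie? How high is each barrier? What do the charges on the reacting atoms look like?

I take the substituted carbon at nitrogen path and look at its geometry. The optimised saddle point has lengths of 2.21 Å for C8-C1 and 2.39 Å for N4-C3 at the transition state of the substituted carbon at nitrogen path. I note the two distances and move on.

Now the other orientation. Its saddle point shows lengths of 2.26 Å for C8-C3 and 2.25 Å for N4-C1 at the transition state of the substituted carbon at carbon path. To speak of bond progress and charges I need a convention: the charges are IAO charges and the bond orders are of Wiberg's kind, in the IAO basis, at B3LYP-D3(BJ)/def2-SVP. On progress, at the transition state of the substituted carbon at carbon path, C8-C3 and N4-C1 are about equally far along. As for position on the path, the transition state is early in both paths.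

Next, energies. I fix the convention once: the level is ωB97M-V/def2-TZVP//B3LYP-D3(BJ)/def2-SVP in the gas phase and the energies are given in electronic energy, unless something else is named; a barrier is counted from the separated molecules. Then the comparison of barriers from the common zero: going from the substituted carbon at carbon path to the substituted carbon at nitrogen path lowers the barrier in electronic energy above the separated molecules at ωB97M-V/def2-TZVP//B3LYP-D3(BJ)/def2-SVP in the gas phase by 2.0 kcal/mol, from 16.7 kcal/mol to 14.7 kcal/mol. The verdict of the calculation is that the substituted carbon at nitrogen path is favoured over the substituted carbon at carbon path, of the paths computed.

What about the product side? Here the reaction energy in electronic energy between the separate, relaxed molecules of the two sides at ωB97M-V/def2-TZVP//B3LYP-D3(BJ)/def2-SVP in the gas phase on the substituted carbon at carbon path, -37.4 kcal/mol, is higher than that on the substituted carbon at nitrogen path, -40.0 kcal/mol.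

Now I ask what sets the two transition states apart in charge. I begin with the methylene end of the chain, where the charge on C8 at the transition state of the substituted carbon at carbon path, -0.29 e, and that at the transition state of the substituted carbon at nitrogen path, -0.28 e, are about the same. Then the terminal nitrogen. One path carries a charge of -0.11 e on N4 at the transition state of the substituted carbon at nitrogen path. The other carries a charge of -0.09 e on N4 at the transition state of the substituted carbon at carbon path. Then the alkene carbons. With the substituted carbon at nitrogen, I find a charge of -0.28 e on C1 at the transition state of the substituted carbon at nitrogen path and a charge of -0.28 e on C3. With the substituted carbon at carbon, I find a charge of -0.31 e on C1 at the transition state of the substituted carbon at carbon path and a charge of -0.26 e on C3. I leave these numbers side by side.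

One question remains. How does the comparison of barriers look at the level of the geometries themselves? There, the barrier in electronic energy above the separated molecules at B3LYP-D3(BJ)/def2-SVP in the gas phase on the substituted carbon at nitrogen path, 10.3 kcal/mol, is lower than that on the substituted carbon at carbon path, 12.9 kcal/mol.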